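How much of a new ring already exists at the transition state when a three-atom chain closes onto a carbon-nitrogen double bond? The reaction as drawn is `CC[C:2]#[N+:5][S-:9].C/[CH:4]=[N:6]/C>>CC[C:2]1=[N:5][S:9][C@@H:4](C)[N:6]1C`. As drawn, from left to right, this step is a 1,3-dipolar cycloaddition of a nitrile sulfide to an imine. Partner A is `CC[C:2]#[N+:5][S-:9]`, which bears C2, N5 and S9, and partner B is `C/[CH:4]=[N:6]/C`, which bears C4 and N6. In partner A, C2 carries an ethyl group and is drawn with a triple bond to N5; N5 bears a positive formal charge and is joined to S9, which bears a negative one. In partner B, C4 carries a methyl group and a hydrogen, N6 carries a methyl group, and the two are joined by a double bond. Reading across the arrow, C2-N6 forms and S9-C4 forms. N6-C4 drops to a single bond, and C2-N5 is drawn double on the product side. The product is a neutral five-membered ring with two nitrogens and one sulfur. Several questions stay open. How far has each new bond come at the transition state? Which partner gives electrons? What does it cost to bend each partner into shape?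

The bond orders are of Wiberg's kind, in the IAO basis and the charges are IAO charges, at B3LYP-D3(BJ)/def2-SVP. The optimised saddle point, with a single imaginary frequency of 287i cm-1, has 2.06 Å for C2-N6 and 2.86 Å for S9-C4 at the transition state. The finished ring has C2-N6 measuring 1.39 Å at the product end of the path and S9-C4 measuring 1.86 Å. Returning to the saddle point, the new bonds show a C2-N6 bond order of 0.31 at the transition state and an S9-C4 bond order of 0.19. The two forming bonds have made 23% of their change in bond order on average, with a synchronicity of 0.83 at the transition state. The multiple bonds of the two partners stand at a C2-N5 bond order of 2.22 at the transition state and an N6-C4 bond order of 1.71. This is an early transition state. As for the direction of electron flow, partner B has given up 0.07 e of charge at the transition state, and partner A has taken up 0.07 e of charge at the transition state.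

How high is the climb to this point? Unless something else is named, an energy here is an electronic energy at ωB97M-V/def2-TZVP on geometries from B3LYP-D3(BJ)/def2-SVP in the gas phase and a barrier is counted from the separated molecules. The calculation gives a 2.3 kcal/mol barrier at ωB97M-V/def2-TZVP//B3LYP-D3(BJ)/def2-SVP in the gas phase, in electronic energy, above the separated molecules. What is spent on bending the partners? Here the electronic distortion energy of partner B at B3LYP-D3(BJ)/def2-SVP in the gas phase, 4.0 kcal/mol, is smaller than that of partner A, 14.9 kcal/mol. Bent into those shapes, the partners meet with an electronic interaction energy of -20.6 kcal/mol between the two distorted partners at the transition state at B3LYP-D3(BJ)/def2-SVP in the gas phase. Where does the step end? The computed step closes with a reaction energy of -45.4 kcal/mol at ωB97M-V/def2-TZVP//B3LYP-D3(BJ)/def2-SVP in the gas phase, in electronic energy, between the separate, relaxed molecules of the two sides.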